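What do the drawn structures alone tell? In the reactant `C[C@:1](OC(F)(F)F)([CH2:7][CH:8]=[CH2:2])[CH:6]=[CH2:9]`, C1 is a quaternary carbon. It bears a methyl group, a trifluoromethoxy group through oxygen, the vinyl group that begins at C6, and the allyl chain that begins at C7. C6 is doubly bonded to the methylene end C9, and C8 is doubly bonded to the methylene end C2. The two alkenes are joined through C7 and C1.

The product `C/[C:1](OC(F)(F)F)=[CH:6]\[CH2:9][CH2:2][CH:8]=[CH2:7]` shows what has to change. C2-C9 forms and C7-C1 breaks. C1-C6 rises to a double bond, and so does C8-C7. C6-C9 drops to a single bond, and so does C2-C8. The methyl and trifluoromethoxy groups now stand on an alkene carbon, and a terminal alkene remains at the other end of the chain.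

At the saddle point the reacting atoms form a ring of six atoms, in a chair shape. The geometry was found at B3LYP-D3(BJ)/def2-SVP.

How high is the barrier, and how does the number depend on the level that is asked? Before any energy can be read, the convention has to be known: energies are given in electronic energy at B3LYP-D3(BJ)/def2-SVP in the gas phase, unless something else is named, and a barrier is counted from the reactant at its lowest located minimum.

With that settled, the saddle point stands at a barrier of 32.5 kcal/mol in electronic energy above the reactant at its lowest located minimum at B3LYP-D3(BJ)/def2-SVP in the gas phase. What does the step return? The calculation finds a reaction energy in electronic energy between the separate, relaxed molecules of the two sides at B3LYP-D3(BJ)/def2-SVP in the gas phase that comes to -3.4 kcal/mol.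

Next comes the single point without the correction term in its name, which yields a barrier of 34.5 kcal/mol in electronic energy above the reactant at its lowest located minimum at B3LYP/6-31G(d)//B3LYP-D3(BJ)/def2-SVP in the gas phase. As for the difference, in electronic energy in the gas phase, the change from B3LYP-D3(BJ)/def2-SVP to B3LYP/6-31G(d)//B3LYP-D3(BJ)/def2-SVP raises the barrier, counted from the reactant at its lowest located minimum, by 2.0 kcal/mol. For the two sides this level has a reaction energy in electronic energy between the separate, relaxed molecules of the two sides at B3LYP/6-31G(d)//B3LYP-D3(BJ)/def2-SVP in the gas phase that comes to -3.9 kcal/mol.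

What remains is the third level. Its single points come out with a barrier of 39.5 kcal/mol in electronic energy above the reactant at its lowest located minimum at ωB97M-V/def2-TZVP//B3LYP-D3(BJ)/def2-SVP in the gas phase and with a reaction energy in electronic energy between the separate, relaxed molecules of the two sides at ωB97M-V/def2-TZVP//B3LYP-D3(BJ)/def2-SVP in the gas phase that comes to -1.6 kcal/mol. Set against the geometry's own level, in electronic energy in the gas phase, the change from B3LYP-D3(BJ)/def2-SVP to ωB97M-V/def2-TZVP//B3LYP-D3(BJ)/def2-SVP raises the barrier, counted from the reactant at its lowest located minimum, by 7.0 kcal/mol.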